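The same two molecules stand at the start of both paths: `C/[N:4]=[N+:9](\C)[N-:3]C(=O)CC#N` and `[CH:2]#[C:8]C(F)F`. Along the nitrogen chain, N3 carries the cyanoacetyl group, N9 sits in the middle, and N4 and N9 each carry a methyl group. On the alkyne, C2 is the terminal carbon with its hydrogen, and C8 carries the difluoromethyl group. The three nitrogens and the two carbons close a ring of five atoms, and the two paths differ in which end of the chain meets which carbon.

Path 1 is `C/[N:4]=[N+:9](\C)[N-:3]C(=O)CC#N.FC(F)[C:8]#[CH:2]>>C[N:4]1[N:9](C)[N:3](C(=O)CC#N)[C:8](C(F)F)=[CH:2]1`. Here N4-C2 forms and N3-C8 forms, and the difluoromethyl group ends up on the ring carbon next to N3. Path 2 is `C/[N:4]=[N+:9](\C)[N-:3]C(=O)CC#N.FC(F)[C:8]#[CH:2]>>C[N:4]1[N:9](C)[N:3](C(=O)CC#N)[CH:2]=[C:8]1C(F)F`. Here N4-C8 forms and N3-C2 forms, and that group ends up on the ring carbon next to N4. In each path N4-N9 drops to a single bond, and the carbon-carbon triple bond becomes a double bond.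

Three questions stay open. How do the two new bonds compare at each transition state? What barrier does each path show? And what, if anything, sets the two transition states apart?

Take path 1. The reacting atoms form a ring of five atoms at its transition state, and in the calculation N4-C2 at the transition state of path 1, 2.07 Å, is shorter than N3-C8, 2.21 Å. Length alone leaves progress open, and progress is read from bond orders. By bond order is meant the Wiberg bond order in the IAO basis, at B3LYP-D3(BJ)/def2-SVP. On path 1, has either new bond come further along? The computed answer is that at the transition state of path 1, N4-C2 and N3-C8 are about equally far along.

Now path 2, where the two carbons trade places. Its transition state also holds a ring of five reacting atoms, and the optimised structure shows that N3-C2 at the transition state of path 2, 2.08 Å, is shorter than N4-C8, 2.19 Å.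

How high does each path go? The level is ωB97M-V/def2-TZVP//B3LYP-D3(BJ)/def2-SVP in the gas phase and the energies are given in electronic energy, unless something else is named; a barrier is counted from the separated molecules. For the two transition states, the calculation has it that the barrier in electronic energy above the separated molecules at ωB97M-V/def2-TZVP//B3LYP-D3(BJ)/def2-SVP in the gas phase on path 2, 8.4 kcal/mol, and that on path 1, 7.8 kcal/mol, are about the same.

What does that leave for a verdict? Put as a gap, the barrier in electronic energy above the separated molecules at ωB97M-V/def2-TZVP//B3LYP-D3(BJ)/def2-SVP in the gas phase of path 1 and that of path 2 lie 0.6 kcal/mol apart, which counts as about the same. On this evidence, path 1 and path 2 lie too close to name a winner.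

Where do the two saddle points stand on the way from the starting molecules to the ring? The transition state is early in both paths. And how do the two paths compare in the way their new bonds develop? The two paths are about the same in the mean share of their change in bond order that the two forming bonds have made and the synchronicity, all at the transition state.

The two rings differ in the site of the difluoromethyl group. What reaction energy does each path come to? The reaction energy in electronic energy between the separate, relaxed molecules of the two sides at ωB97M-V/def2-TZVP//B3LYP-D3(BJ)/def2-SVP in the gas phase on path 2, -64.8 kcal/mol, and that on path 1, -64.9 kcal/mol, are about the same.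

One last question: how far does the gap between the barriers hang on the method? The barrier in electronic energy above the separated molecules at B3LYP-D3(BJ)/def2-SVP in the gas phase on path 2, 2.5 kcal/mol, and that on path 1, 2.0 kcal/mol, are about the same.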